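The groups on the reacting atoms can be read from the reaction as drawn: `CCC=[C:1]=[O:4].C[C:9](F)=[C:6]=O>>CC/C=[C:1]1\[O:4][C:6](=O)[C@@:9]1(C)F`. The step drawn here, read from left to right, is a [2+2] cycloaddition of two ketenes to a 4-alkylidene beta-lactone (the diketene type). In `CCC=[C:1]=[O:4]`, C1 is the central carbon of a ketene, doubly bonded to O4 and to a carbon that carries one hydrogen and an ethyl group. In `C[C:9](F)=[C:6]=O`, C9 carries a methyl group and a fluorine atom and is doubly bonded to C6, the central carbon of the second ketene, which also holds an unlabelled oxygen by a double bond. The product `CC/C=[C:1]1\[O:4][C:6](=O)[C@@:9]1(C)F` is a lactone with a four-membered ring. On the product side, C9-C1 and C6-O4 are new bonds. Of the bonds on the left, none is gone entirely: C9-C6 drops to a single bond and C1-O4 drops to a single bond. C9 now has four different neighbours, the methyl group, the fluorine atom, C1 and C6, and the product is drawn with one configuration at that centre. C1 holds the double bond to the ethyl-bearing carbon outside the ring, and that double bond is also drawn with a defined geometry. A reaction energy is the difference between the separate, relaxed molecules of the two sides; all energies are electronic energies in the gas phase; the geometries come from B3LYP-D3(BJ)/def2-SVP and stay the same at both levels. The reaction energy of this step is -40.9 kcal/mol at M06-2X/def2-TZVP, -43.0 kcal/mol at ωB97M-V/def2-TZVP; the shift is -2.1 kcal/mol. Over 134 counted steps of this class, the median shift is -1.9 kcal/mol, with eight of ten between -2.5 kcal/mol and -1.3 kcal/mol; this step is among those counted and lies inside that span. Given a further step of the class, the estimate of the reaction energy at ωB97M-V/def2-TZVP is the value at M06-2X/def2-TZVP less 1.9 kcal/mol; 0.6 kcal/mol is the margin, that span's farthest reach from its median; the margin tells how well the one level can stand in for the other in this class, not how accurate either is. This step by the rule: -40.9 kcal/mol less 1.9 kcal/mol comes to -42.8 kcal/mol; the value computed at ωB97M-V/def2-TZVP is -43.0 kcal/mol, a gap of 0.2 kcal/mol, inside the margin.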